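`C[C-:8]=[N+:2]=[C:3](C)O.C[CH3:4]`

A methyl group sits on C8, and a methyl group and a hydroxyl group sit on C3, in the step `C[C-:8]=[N+:2]=[C:3](C)O.C[CH3:4]>>C/[CH:8]=[N:2]/[C:3](C)(O)[CH2:4]C`. In this step, as in every member of its class, a carbon-carbon bond forms, a carbon-hydrogen bond forms, a carbon-hydrogen bond breaks and a carbon-nitrogen double bond becomes a single bond; the members are steps that start from two molecules, all from a public data set and recomputed here. For the class it counts which bonds change and which of them share an atom, nothing else in the molecules; no member has more than 9 non-hydrogen atoms.

One reactant is an open chain of three heavy atoms, C8, N2 and C3, joined by two double bonds. Its formal charges stand on neighbouring atoms of that chain: minus on C8, plus on N2. C8 bears one methyl group and carries no hydrogen. C3 bears its methyl and hydroxyl groups and likewise carries no hydrogen on carbon. The other reactant is ethane, in which C4 is one of the two methyl carbons: it bears H4 and two further hydrogens and is joined to the second methyl carbon. C4-H4 breaks. C8-H4 forms at the carbon drawn with the minus charge, and C3-C4 forms at the carbon that bears the hydroxyl group. N2-C3 drops to a single bond. The two atoms of the broken bond thereby end on different carbons of the chain, C8 and C3, with N2 between them. The product is a neutral imine: C8 now bears the former H4 beside its methyl group, and C3 is a saturated carbon bearing N2, methyl, hydroxyl and a new ethyl group, whose methylene end is C4.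

Both barriers count from the separated molecules, at B3LYP-D3(BJ)/def2-SVP, with geometries and harmonic frequencies of that level, as ideal gases at 298.15 K and 1 atm each; in this class two molecules meet at the saddle point. A free energy of activation holds more than the electronic barrier: the changes in zero-point energy and thermal enthalpy, and the entropy change times minus the temperature. In free energy the barrier of this step reads 37.1 kcal/mol, in electronic energy 27.3 kcal/mol: they differ by the correction, +9.8 kcal/mol. The entropy term alone comes to +11.7 kcal/mol: at the saddle point two molecules move as one unit, and free motion has turned into vibration. +9.7 kcal/mol is the median correction over 47 of the class's steps, and +8.0 kcal/mol to +11.7 kcal/mol holds four in five of them; the step told here lies inside that range. For a further step of the class: its electronic barrier plus 9.7 kcal/mol, margin 2.0 kcal/mol: enough in at least four of five counted steps. 27.3 kcal/mol plus 9.7 kcal/mol makes 37.0 kcal/mol; computed: 37.1 kcal/mol; the gap, 0.1 kcal/mol, lies inside the margin.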